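`C[C:9](=[CH2:3])[C:2](F)=[CH2:8].FC[CH:7]=[O:4]`

The diene `C[C:9](=[CH2:3])[C:2](F)=[CH2:8]` carries a fluorine on C2 and a methyl group on C9, and it is the same in both reactions. Its partner is an aldehyde, and the change sits on the aldehyde carbon C7, an atom that gains a bond. In the fluoro member, `FC[CH:7]=[O:4]`, the carbon bonded to C7 bears one fluorine. In the difluoromethyl member, `FC(F)C[CH:7]=[O:4]`, a methylene stands between C7 and the carbon that bears two fluorines.

Two bonds form, C8-C7 and C3-O4, and the reacting atoms make a ring of six atoms. In the drawn product, C7-O4 drops to a single bond, C9-C3 drops to a single bond, C8-C2 drops to a single bond, and C2-C9 rises to a double bond.

What should the change do to the barrier? The forecaster reasoned that anything making the carbonyl carbon poorer in electrons should speed an aldehyde up. It reasoned that the pull of fluorine should fall off sharply with distance. The single fluorine of the fluoro member would draw density straight from C7, while the two fluorines of the other member would reach C7 weakened by the extra bond. The forecaster judged that the longer arm of the difluoromethyl member would also meet a small penalty for its size. The forecaster concluded that the fluoro member would have the lower barrier and guessed a figure for the gap.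

Unless something else is named, an energy here is an electronic energy at ωB97M-V/def2-TZVP on geometries from B3LYP-D3(BJ)/def2-SVP in the gas phase and a barrier is counted from the separated molecules. The blind forecast that the fluoro member would have the lower barrier holds: the barrier in electronic energy above the separated molecules at ωB97M-V/def2-TZVP//B3LYP-D3(BJ)/def2-SVP in the gas phase for the difluoromethyl member, 23.6 kcal/mol, is higher than that for the fluoro member, 21.6 kcal/mol. On the width of the gap, the blind forecast of 1.2 kcal/mol for the gap by which the fluoro member would lie below the other, both barriers taken in electronic energy above the separated molecules at ωB97M-V/def2-TZVP//B3LYP-D3(BJ)/def2-SVP in the gas phase, came out 0.8 kcal/mol too small, which counts as a hit. In the calculation, the barrier in electronic energy above the separated molecules at ωB97M-V/def2-TZVP//B3LYP-D3(BJ)/def2-SVP in the gas phase of the difluoromethyl member lies 2.0 kcal/mol above that of the fluoro member.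

How do the forming bonds stand at the transition state? By bond order is meant the Wiberg bond order in the IAO basis, at B3LYP-D3(BJ)/def2-SVP. The varied group stands on C7. The bond to ask about next is C8-C7, with C3-O4 beside it. At the transition state of the fluoro member, C3-O4 is less advanced than C8-C7. The two members are about the same in the mean share of their change in bond order that the two forming bonds have made, the share of its change in bond order that C8-C7 has made and the share of its change in bond order that C3-O4 has made, all at the transition state.

How evenly do the two bonds form? The calculation has a synchronicity of 0.78 at the transition state of the fluoro member and a synchronicity of 0.83 at the transition state of the difluoromethyl member. As for the place of the saddle point on the path, the transition state is central in both members.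

Where does the step end? It ends in the rings `CC1=C(F)C[C@H](CF)OC1` and `CC1=C(F)C[C@H](CC(F)F)OC1`. For this whole step, the reaction energy in electronic energy between the separate, relaxed molecules of the two sides at ωB97M-V/def2-TZVP//B3LYP-D3(BJ)/def2-SVP in the gas phase for the fluoro member, -30.3 kcal/mol, and that for the difluoromethyl member, -30.7 kcal/mol, are about the same.

Last comes a second pair of barriers: the barrier in electronic energy above the separated molecules at B3LYP-D3(BJ)/def2-SVP in the gas phase for the fluoro member, 15.2 kcal/mol, is lower than that for the difluoromethyl member, 17.2 kcal/mol.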